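Notes to self on the ring closure `C[C:1]1=[CH:8]C[N:7]=[C:9]1N>>C[C:1]1=[C:9](N)[N:7]2C[CH:8]21`. Start with what sits where. The reactant `C[C:1]1=[CH:8]C[N:7]=[C:9]1N` is a five-membered ring. C1 carries a methyl group and is drawn with a double bond to C8, which has one hydrogen. C9 carries an amino group and is drawn with a double bond to the ring nitrogen N7. C1 and C9 are joined directly, and a single methylene group links C8 to N7 on the other side of the ring. In the product `C[C:1]1=[C:9](N)[N:7]2C[CH:8]12` that methylene, C8 and N7 make a three-membered ring, fused along C8-N7 to a four-membered ring made of C1, C9, N7 and C8.

The bond changes as drawn: C8-N7 forms. C1-C8 drops to a single bond. C9-C1 rises to a double bond. C9-N7 drops to a single bond.

What would one say from the structures alone? The forecaster reasoned that the closure is a four-electron ring closure whose two ends are tied by the methylene bridge. It reasoned that the tether would rule out the conrotatory motion such a closure wants, so that the transition state should get little orbital stabilisation. The forecaster thought the step would also cost energy overall, since the amidine conjugation would be given up and a fused pair of small rings would be built. The forecaster argued that both points should push the barrier up. The forecaster concluded that the transition state should look like the product and would therefore come late. It expected a smooth ascent and descent with no plateau and no second event, that is, a path in one stage.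

Now the path itself, from the reactant end. Two conventions for these notes: barriers are counted from the minimum at the reactant end of the path; unless something else is named they are given in electronic energy, in the gas phase, at B3LYP-D3(BJ)/def2-SVP; and by bond order is meant the Wiberg bond order in the IAO basis.

The thing to watch is the contact across the ring between C8 and N7. Near the start of the stretch, at 8% of the stretch of the path in which the bonds change the electronic energy at B3LYP-D3(BJ)/def2-SVP in the gas phase is 78.5 kcal/mol above the minimum at the reactant end of the path, with C8-N7 at 2.01 Å (bond order 0.25).

Where is the top? In the calculation, the transition state lies at 24% of the stretch of the path in which the bonds change. Regarding its position, the blind forecast that the transition state would be late does not hold: judged by how far the bond changes have come, the transition state is central.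

How high is it? The path's own maximum corresponds to a barrier in electronic energy above the minimum at the reactant end of the path at B3LYP-D3(BJ)/def2-SVP in the gas phase that comes to 81.6 kcal/mol. A single-point check on the same geometry yields a barrier in electronic energy above the minimum at the reactant end of the path at ωB97M-V/def2-TZVP//B3LYP-D3(BJ)/def2-SVP in the gas phase that comes to 81.9 kcal/mol. As to the height, the blind forecast of 58.0 kcal/mol for the barrier in electronic energy above the minimum at the reactant end of the path at B3LYP-D3(BJ)/def2-SVP in the gas phase lies 23.6 kcal/mol under the calculated value.

Next look at the same bond at the product end of the stretch, and at the energy there: at 99% of the stretch of the path in which the bonds change the electronic energy at B3LYP-D3(BJ)/def2-SVP in the gas phase is 67.9 kcal/mol above the minimum at the reactant end of the path, with C8-N7 at 1.59 Å (bond order 0.88).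

Last question: how many events does the profile contain? The blind forecast that the path would run in one stage holds: the path runs in one stage.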